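Two bonds have to be made in `C/[CH:6]=[CH:1]/[CH:5]=[CH:4]/Cl.CC(C)OC[CH:2]=[O:9]>>CC(C)OC[C@H:2]1[C@H:4](Cl)[CH:5]=[CH:1][C@H:6](C)[O:9]1`: C4-C2 and C6-O9. No bond is lost outright. Instead, C2-O9 drops to a single bond, C4-C5 and C1-C6 each drop to a single bond, and C5-C1 rises to a double bond. C4 carries the chlorine and C6 the methyl group of the open chain, while C2 and O9 are the carbon and oxygen of the aldehyde group, and C2 also bears the isopropoxymethyl group. In the product, C2, C4, C5, C1, C6 and O9 make up a six-membered ring, with the chlorine on C4 and the methyl group on C6.

The step drawn here, read from left to right, is a hetero-Diels-Alder reaction of a diene with a heterodienophile.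

The saddle point and the minima on both sides were optimised at B3LYP-D3(BJ)/def2-SVP, and at the saddle point the reacting atoms form a ring of six atoms, in an exo arrangement. Every other level is a single point on those geometries. How high is the barrier at each level, and what does each change of level do to it?

The setting, unless another is named: electronic energy, B3LYP-D3(BJ)/def2-SVP, the gas phase, with a barrier measured from the separated molecules.

The shifts come first. For the level that keeps the basis set of the geometry's own level, in electronic energy in the gas phase, the change from B3LYP-D3(BJ)/def2-SVP to PBE0-D3(BJ)/def2-SVP//B3LYP-D3(BJ)/def2-SVP lowers the barrier, counted from the separated molecules, by 1.4 kcal/mol. A different functional with a different basis set comes next: in electronic energy in the gas phase, the change from B3LYP-D3(BJ)/def2-SVP to M06-2X/def2-TZVP//B3LYP-D3(BJ)/def2-SVP raises the barrier, counted from the separated molecules, by 7.1 kcal/mol. The third level keeps that basis set: in electronic energy in the gas phase, the change from B3LYP-D3(BJ)/def2-SVP to ωB97X-D/def2-TZVP//B3LYP-D3(BJ)/def2-SVP raises the barrier, counted from the separated molecules, by 8.6 kcal/mol. The fourth level keeps the name of the third and takes another basis set: in electronic energy in the gas phase, the change from B3LYP-D3(BJ)/def2-SVP to ωB97X-D/6-311+G(d,p)//B3LYP-D3(BJ)/def2-SVP raises the barrier, counted from the separated molecules, by 6.1 kcal/mol.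

The barriers themselves stand in the same sequence, beginning at the geometry's own level, where the calculation gives a 14.2 kcal/mol barrier in electronic energy above the separated molecules at B3LYP-D3(BJ)/def2-SVP in the gas phase. The single point that keeps the basis set yields a 12.8 kcal/mol barrier in electronic energy above the separated molecules at PBE0-D3(BJ)/def2-SVP//B3LYP-D3(BJ)/def2-SVP in the gas phase. The next single point carries a 21.3 kcal/mol barrier in electronic energy above the separated molecules at M06-2X/def2-TZVP//B3LYP-D3(BJ)/def2-SVP in the gas phase. The third comes out with a 22.8 kcal/mol barrier in electronic energy above the separated molecules at ωB97X-D/def2-TZVP//B3LYP-D3(BJ)/def2-SVP in the gas phase. The fourth comes out with a 20.3 kcal/mol barrier in electronic energy above the separated molecules at ωB97X-D/6-311+G(d,p)//B3LYP-D3(BJ)/def2-SVP in the gas phase.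

Now the reaction energies, in the same sequence of levels. The geometry's own level gives a -29.6 kcal/mol reaction energy in electronic energy between the separate, relaxed molecules of the two sides at B3LYP-D3(BJ)/def2-SVP in the gas phase. The first single point yields a -36.9 kcal/mol reaction energy in electronic energy between the separate, relaxed molecules of the two sides at PBE0-D3(BJ)/def2-SVP//B3LYP-D3(BJ)/def2-SVP in the gas phase. The second carries a -29.2 kcal/mol reaction energy in electronic energy between the separate, relaxed molecules of the two sides at M06-2X/def2-TZVP//B3LYP-D3(BJ)/def2-SVP in the gas phase. The third comes out with a -27.2 kcal/mol reaction energy in electronic energy between the separate, relaxed molecules of the two sides at ωB97X-D/def2-TZVP//B3LYP-D3(BJ)/def2-SVP in the gas phase. The fourth comes out with a -29.6 kcal/mol reaction energy in electronic energy between the separate, relaxed molecules of the two sides at ωB97X-D/6-311+G(d,p)//B3LYP-D3(BJ)/def2-SVP in the gas phase.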